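`C=[C:5]=[CH2:4].N=[C:7]=[O:8]`

Four atoms make the ring in which the bonds change at the saddle point: C4, C5, O8 and C7. I start there. The allene is `C=[C:5]=[CH2:4]`, the other molecule is `N=[C:7]=[O:8]`. C4 is a terminal methylene carbon, C5 the central carbon next to it. C7 is the carbon between nitrogen and O8.

Now the bonds, one at a time. C4-C7 forms. C5-O8 forms. That closes a ring. C4-C5 drops to a single bond. C7-O8 drops to a single bond. The other double bond of the allene stays, and it hangs outside the ring on C5. The double bond from nitrogen to C7 stays too. I write the product as `[H]/N=[C:7]1/[O:8][C:5](=C)[CH2:4]1`. Good, every atom has its place.

The saddle point and the minima on both sides were optimised at B3LYP-D3(BJ)/def2-SVP. Every other level is a single point on those geometries. I keep that in mind.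

What do I want to know? How high is the barrier at the geometry's own level? What does each of the other two levels give for it? Which way does each shift go, and by how much?

I need a convention: barriers are counted from the separated molecules; unless something else is named they are given in electronic energy, in the gas phase, at B3LYP-D3(BJ)/def2-SVP.

Barriers come next, level by level. For the geometry's own level the calculation gives a barrier in electronic energy above the separated molecules at B3LYP-D3(BJ)/def2-SVP in the gas phase that comes to 50.4 kcal/mol. The next level yields a barrier in electronic energy above the separated molecules at M06-2X/def2-TZVP//B3LYP-D3(BJ)/def2-SVP in the gas phase that comes to 55.1 kcal/mol. From the third level I get a barrier in electronic energy above the separated molecules at ωB97M-V/def2-TZVP//B3LYP-D3(BJ)/def2-SVP in the gas phase that comes to 52.7 kcal/mol.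

Now the shifts, in the same order of levels. In electronic energy in the gas phase, the change from B3LYP-D3(BJ)/def2-SVP to M06-2X/def2-TZVP//B3LYP-D3(BJ)/def2-SVP raises the barrier, counted from the separated molecules, by 4.7 kcal/mol. In electronic energy in the gas phase, the change from B3LYP-D3(BJ)/def2-SVP to ωB97M-V/def2-TZVP//B3LYP-D3(BJ)/def2-SVP raises the barrier, counted from the separated molecules, by 2.3 kcal/mol.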